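`Cc1c([C:1](C2CC2)=[O:8])[n+]([O-])c2cc(Cl)c(Cl)cc2[n+]1[O-].[FeH2:7]<-1<-2(<-[C-]#[O+])<-[P:2](CC[NH:5]1CC[P]2(C)C)(C)C`

We begin with what sits on Fe7, the hydrides H7a and H7b among them, and we write the whole step out on the board: `Cc1c([C:1](C2CC2)=[O:8])[n+]([O-])c2cc(Cl)c(Cl)cc2[n+]1[O-].[FeH2:7]<-1<-2(<-[C-]#[O+])<-[P:2](CC[NH:5]1CC[P]2(C)C)(C)C>>Cc1c([C@@H:1](C2CC2)[O-:8])[n+]([O-])c2cc(Cl)c(Cl)cc2[n+]1[O-].[FeH+:7]<-1<-2(<-[P](C)(CC[NH:5]1CC[P:2]2(C)C)C)<-[C-]#[O+]`. At the start Fe7 carries carbon monoxide and an amine pincer with two dimethylphosphino arms. In the drawing an arrow marks a bond for which the ligand gives both electrons. We also mark N5, which carries H5, and P2, one of the phosphorus atoms bonded to Fe7. The partner is a ketone: C1 carries O8 and a cyclopropyl group, and it hangs on a ring with two nitrogen oxide groups and a methyl group, while two chlorines sit on the fused benzene ring. Both energies and geometries stem from OrbMol v2 (a neural network potential). In the drawing C1-H7b forms while Fe7-H7b breaks. What happens here is a hydride transfer from iron to a carbonyl carbon, which gives an ion pair. At the start the two molecules form one complex. This is a single step of the cycle, from a complex treated as already formed. The complex was taken as a singlet throughout. Now we hand the board to the forecaster.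

The forecaster was given the structures, the type of step, the method and a remark on the start, but no number. The forecaster reasoned that the two hydrides lay opposite each other on iron, which loosened H7b, and that the electron-rich phosphine arms and the neutral amine pushed the same way, with only one carbon monoxide pulling density back. It judged the ketone unusually hungry, because it mistakenly thought that the negative charge building on O8 spread into a ring made poor in electrons by the nitrogen oxide groups and the chlorines (C1 becomes saturated, so the ring draws on that charge only inductively), a pull that the mild donation and bulk of the cyclopropyl group did not outweigh. It also reasoned that H5 on N5 was placed to hydrogen-bond to O8, holding the pair together and paying back much of the cost of separating charge at both the saddle point and the end, while H7a stayed behind on a five-coordinate cation held up by its strong donation. From a start that already held the ketone against the complex, it therefore looked for a low barrier and a moderately downhill step, with the tight ion pair keeping its attraction. A favourable step implied an early saddle point to the forecaster, with the iron-hydride bond only a little stretched and the forming carbon-hydrogen distance still long.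

We take the energies first. OrbMol v2 aims to copy ωB97M-V/def2-TZVPD, and a small network trained at that level on similar steps corrected its electronic energies. The electronic energies hold no zero-point energy, while a hydrogen moves in this step. Numbers mean gas-phase electronic energy, counted from the starting minimum. We read off a barrier of 9.9 kcal/mol. The barrier starts from one arrangement and conformer of the partners, and a lower one may exist. The guess of 6.0 kcal/mol for the barrier came out 3.9 kcal/mol too low. The end lies 1.5 kcal/mol below the start. The guess for end minus start, -7.0 kcal/mol, was 5.5 kcal/mol too low.

Now the geometry, atom by atom, with H7b first. No bond lengths are given for the start and the end, as too few were checked. C1-H7b is 1.71 Å at the transition state. The guess for C1-H7b in the transition structure, 1.70 Å, lay 0.01 Å too short. At the transition state Fe7-H7b measures 1.63 Å. For Fe7-H7b at the saddle point the forecast was 1.62 Å, 0.01 Å too short. Next we follow the remaining bonds around Fe7. At the transition state Fe7-H7a comes to 1.55 Å. At the transition state Fe7-N5 measures 2.07 Å, and at the saddle point Fe7-P2 stands at 2.19 Å. Then we go to the ketone carbon and the amine nitrogen. O8-C1 is 1.24 Å in the transition structure. N5-H5 is 1.02 Å in the transition structure, and O8···H5 is 2.09 Å at the saddle point. Last, what holds the two partners at the end? H5 stays on N5, and at the end it holds O8 in an ion pair, and its own move was not followed. It is not drawn, but at the end H7b is still held by Fe7 as well.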